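Every bond stays in place on both sides of this step, and the start and the end are drawn alike. A student asks: how much energy does this ring need to move? Begin with the molecule, whose atom labels we will follow.

`C[C@H]1O[C@@H:12]([O:5][C@H:7]2[C@H:6]([CH3:8])[O:4][C@@H:10]([OH:9])[CH2:3][C@@:11]2([CH3:1])[NH2:2])CC[C@@H]1OC(=O)c1ccc[nH]1`

The moving part is the six-membered ring C6-C7-C11-C3-C10-O4, with O4 as its ring oxygen. C6 carries the methyl group C8, C11 carries the methyl group C1 and the amino group N2, C10 carries the hydroxyl oxygen O9, and C3 carries only hydrogens. C7 carries O5, which leads to C12 of a second six-membered ring, and that ring holds a pyrrole ester at its far end. The step is a tetrahydropyran ring passing out of its chair. The chair is the one in which C8 on C6 is equatorial, O5 on C7 is equatorial, C1 on C11 is equatorial, N2 on C11 is axial and O9 on C10 is axial. The geometries and energies were taken from the neural network potential OrbMol v2.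

The forecaster started from the bare ring, taking its passage through a half-chair-like barrier to a twist-boat as the baseline, and then set out to adjust for the substituents. The forecaster reasoned that O9 and N2, lying on the same face on either side of C3, would pay a penalty for their contact, but that in the gas phase the hydroxyl hydrogen could donate to N2 and turn that contact into a stabilising hydrogen bond. It also credited the axial O9 with electron donation from O4, and judged the start a well-anchored minimum, which argued for a slightly costlier step. Leaving the chair, it thought, would distort the torsions about C10-O4 and weaken that donation, while the hydrogen bond would stretch, though a twist-boat might keep it or a similar contact, and the crowding would ease. It saw C8, O5 and C1 starting comfortably, and pictured some of them moving toward flagpole or pseudo-axial positions in the twist-boat. It feared added gauche strain for O5 and its large sugar beside the quaternary C11 and the methyl on C6, although it allowed that the amine might find a new contact with O5. In the end the forecaster judged that these effects mostly cancelled, leaving a small net penalty, with the barrier set by flattening around the crowded C7-C11 region.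

Now take the calculated path in order. The two minima are a chair and a twist-boat. The group joined through C7-O5 turns as well. Counting starts at the starting form, in gas-phase electronic energy. The path crosses a saddle point 11.4 kcal/mol above the start. The barrier is that of a single starting conformer. Set the forecast beside that figure. The forecast of 11.0 kcal/mol for the barrier proved 0.4 kcal/mol too low. The step ends 9.4 kcal/mol above its start. For the end minus the start the guess came to 6.8 kcal/mol, 2.6 kcal/mol too low. That saddle point leaves 2.0 kcal/mol for the reverse step. The total pucker of the ring reads 0.55 Å at the top of the barrier, against 0.56 Å in the chair and 0.71 Å in the twist-boat. Two limits stay attached to this answer. The step stops short of the opposite chair, which was left out. Whether this chair is the lower of the two was not computed. The potential approximates ωB97M-V with def2-TZVPD.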